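The bonds change in a ring of five reacting atoms at the saddle point of `Clc1cccc([N:7]=[N+:9]=[N-:2])c1.CO/[CH:8]=[CH:5]/C#N>>CO[C@@H:8]1[N:2]=[N:9][N:7](c2cccc(Cl)c2)[C@H:5]1C#N`: N7, N9 and N2 from the azide, C5 and C8 from the alkene. The step drawn here, read from left to right, is a 1,3-dipolar cycloaddition of an azide to an alkene. The azide `[N-:2]=[N+:9]=[N:7]c1cccc(Cl)c1` is a chain of three nitrogens, with N7 attached to the aryl ring, which bears a chlorine in the meta position, N9 in the middle and N2 at the free end. The alkene `CO/[CH:8]=[CH:5]/C#N` carries a methoxy group on C8 and a cyano group on C5. Two new bonds form: N7-C5 joins the aryl-bearing nitrogen to the cyano-bearing carbon, and N2-C8 joins the free end of the azide to the methoxy-bearing carbon. Within the same step, C5-C8 drops to a single bond and N7-N9 drops to a single bond.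

The saddle point and the minima on both sides were optimised at B3LYP-D3(BJ)/def2-SVP, and that level is the geometry's own. Every other level here is a single point on those geometries: B3LYP-D3(BJ)/6-31G(d) differs from it in the basis set, ωB97X-D/6-311+G(d,p) in both functional and basis set. How high is the barrier at the geometry's own level, and what does each change of level do to it? Unless the sentence names something else, read every energy as electronic energy at B3LYP-D3(BJ)/def2-SVP in the gas phase and every barrier as measured from the separated molecules. Taking the change of basis set alone, set against B3LYP-D3(BJ)/def2-SVP, B3LYP-D3(BJ)/6-31G(d)//B3LYP-D3(BJ)/def2-SVP lowers the barrier, counted from the separated molecules, by 1.8 kcal/mol; both barriers are in electronic energy in the gas phase. Changing functional and basis set, set against B3LYP-D3(BJ)/def2-SVP, ωB97X-D/6-311+G(d,p)//B3LYP-D3(BJ)/def2-SVP raises the barrier, counted from the separated molecules, by 5.0 kcal/mol; both barriers are in electronic energy in the gas phase. For the barriers themselves, keeping the structures of the saddle point and of the minima on both sides as B3LYP-D3(BJ)/def2-SVP gave them, the barrier in electronic energy above the separated molecules in the gas phase is 19.8 kcal/mol at B3LYP-D3(BJ)/def2-SVP, 18.0 kcal/mol at B3LYP-D3(BJ)/6-31G(d) and 24.8 kcal/mol at ωB97X-D/6-311+G(d,p).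

What reaction energy accompanies the step from the two molecules to the product `CO[C@@H]1N=NN(c2cccc(Cl)c2)[C@H]1C#N`? The calculation assigns the step a -16.4 kcal/mol reaction energy at B3LYP-D3(BJ)/def2-SVP in the gas phase, in electronic energy, between the separate, relaxed molecules of the two sides. With the change of basis set, the step carries a -17.9 kcal/mol reaction energy at B3LYP-D3(BJ)/6-31G(d)//B3LYP-D3(BJ)/def2-SVP in the gas phase, in electronic energy, between the separate, relaxed molecules of the two sides. With functional and basis set changed, it carries a -20.6 kcal/mol reaction energy at ωB97X-D/6-311+G(d,p)//B3LYP-D3(BJ)/def2-SVP in the gas phase, in electronic energy, between the separate, relaxed molecules of the two sides.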